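Study notes, one step. Reactant end of the path: two separate molecules, every bond still as drawn on the left. The reaction as drawn is `c1ccc([CH:8]=[N+:4]=[N-:6])cc1.CCOC[C:1]#[CH:2]>>CCOC[C:1]1=[CH:2][N:6]=[N:4][C@@H:8]1c1ccccc1`. The step drawn here, read from left to right, is a 1,3-dipolar cycloaddition of a diazo compound to an alkyne.

Start with the left side. In the diazo compound, C8 carries a phenyl ring and one hydrogen and is double-bonded to N4, and N4 is double-bonded to the terminal N6. As drawn, N4 holds the formal plus charge and N6 the formal minus charge. In the alkyne, C1 and C2 share the triple bond; C1 carries the ethoxymethyl group and C2 carries the terminal hydrogen.

Now the right side. C8, N4, N6, C2 and C1 make up a ring of five atoms, and the formal charges are gone. C8 keeps its phenyl ring and its hydrogen, C1 keeps the ethoxymethyl group, and C2 keeps its hydrogen. Two bonds form: C8-C1 closes one side of the ring and N6-C2 closes the other. C8-N4 drops to a single bond. C1-C2 is triple on the left and double on the right. So each end of the chain C8, N4, N6 ends up bonded to one alkyne carbon: C8 to C1, the carbon with the ethoxymethyl group, and N6 to the terminal C2.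

Conventions for these notes: the level is B3LYP-D3(BJ)/def2-SVP in the gas phase, the energies are given in electronic energy and a barrier is counted from the complex of the two partners, unless something else is named. On top of that, by bond order is meant the Wiberg bond order in the IAO basis, by charge the IAO charge.

Look at C8-C1 and N6-C2. 25% into the stretch of the path in which the bonds change, the electronic energy at B3LYP-D3(BJ)/def2-SVP in the gas phase stands at 16.3 kcal/mol above the complex of the two partners; C8-C1 is 2.33 Å long (bond order 0.21), N6-C2 is 2.34 Å long (0.20).

Where does the transition state lie? The transition state is reached at 33% of the stretch of the path in which the bonds change. How high does it stand? The calculation finds a 17.0 kcal/mol barrier at B3LYP-D3(BJ)/def2-SVP in the gas phase, in electronic energy, above the complex of the two partners, next to an 18.6 kcal/mol barrier at ωB97M-V/def2-TZVP//B3LYP-D3(BJ)/def2-SVP in the gas phase, in electronic energy, above the complex of the two partners. How far have the two forming bonds come there? The two forming bonds have made 27% of their change in bond order at the transition state, on average: by that measure (under 40% early, over 60% late) it is early; where it lies on the way, in per cent of the stretch, is another measure. Along the path the bonds change in one stage.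

Past the transition state, back to C8-C1 and N6-C2. 98% into the stretch of the path in which the bonds change, the electronic energy at B3LYP-D3(BJ)/def2-SVP in the gas phase stands at 36.6 kcal/mol below the complex of the two partners; C8-C1 is 1.55 Å long (bond order 0.96), N6-C2 is 1.56 Å long (1.01). The path goes on beyond the point at 98% of that stretch: the energy there is still 7.4 kcal/mol above the minimum at the product end of the path. The step comes out at a -44.0 kcal/mol reaction energy at B3LYP-D3(BJ)/def2-SVP in the gas phase, in electronic energy, between the minima at the two ends of the path.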